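Start at the reactant end of the path, where no bond has started to change: `O=C1CCC[CH:1]=[C:7]1Cl.C[C:6](=[O:4])[O:9][OH:5]>>O=C1CCC[C@H:1]2[C@:7]1(Cl)[O:5]2.C[C:6]([OH:4])=[O:9]`. As drawn, from left to right, this step is an epoxidation of an alkene by a peracid (the Prilezhaev reaction).

Inventory of the alkene partner, `O=C1CCC[CH:1]=[C:7]1Cl`, for later me. It is a cyclohexenone: a six-membered carbon ring with a ketone group, three methylene groups in a row and one ring double bond. That double bond joins C1 and C7. C7 carries the chlorine and is bonded directly to the ketone carbon. C7 has no hydrogen. C1 carries one hydrogen and is bonded to a ring methylene. The two alkene carbons differ as drawn: chlorine and the ketone carbon at C7, hydrogen and a methylene at C1.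

The other partner, `C[C:6](=[O:4])[O:9][OH:5]`, is peracetic acid. A methyl group is on C6, and C6 has a double bond to O4 and a single bond to O9. From O9 the chain runs on to O5, and O5 ends in H5. Keep the two oxygens on C6 apart from O5: O5 is the outer oxygen of the peroxide link, the one that carries the hydrogen.

Now the changes, read off the two sides of the arrow. On the alkene side, C1-O5 forms and C7-O5 forms, and C1-C7 drops to a single bond. On the peracid side, O5-O9 breaks and O5-H5 breaks. H5 ends up on O4, where H5-O4 forms. Around C6 the two oxygens trade roles: O9-C6 rises to a double bond, and C6-O4 drops to a single bond. That makes three bonds formed and two broken in the same step, plus the changes of bond order at C1-C7, O9-C6 and C6-O4.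

At the product end there are two molecules. The first, `O=C1CCC[C@@H:1]2[O:5][C@:7]12Cl`, still has the six-membered ring with its ketone group, and it now also has a three-membered ring of two carbons and one oxygen. In it, O5 bridges C1 and C7, C7 still carries the chlorine and sits next to the ketone carbon, and C1 still carries its hydrogen. The second, `C[C:6](=[O:9])[OH:4]`, is acetic acid, with O9 as its carbonyl oxygen and O4 with the former H5 as its hydroxyl group.

At B3LYP-D3(BJ)/def2-SVP in the gas phase: electronic energies, counted from the complex of the two partners; a bond's progress is the share made of its change in Wiberg bond order between the path's two ends. 22.3 kcal/mol is the barrier, -49.8 kcal/mol the reaction energy. The saddle point in numbers: C1-O5 1.90 Å (bond order 0.41), C7-O5 2.22 Å (bond order 0.22), H5-O4 1.61 Å (bond order 0.16), O5-H5 1.01 Å (bond order 0.71) and O5-O9 1.86 Å (bond order 0.49). There the several forming and breaking bonds have come 29% of their way on the mean; in its class, 120 steps computed alike, the median is 28% and eight of ten lie between 23% and 32%: this step lies inside that span. Halved at the median of their reaction energies, -52.6 kcal/mol, these steps show a median of 27% at the saddle points of the more downhill half and of 29% in the other half: in this class the bonds have come less far at the saddle points of the more downhill steps; this step is of the less downhill half. Three classes computed alike, in the order of their median reaction energies, each with that median and with the median of how far the bonds have come at its saddle points: this step's class, 120 steps: -52.6 kcal/mol, 28%; a [2+2] cycloaddition of a ketene with an alkene to a cyclobutanone, 53 steps: -28.4 kcal/mol, 41%; a retro-Diels-Alder loss of an alkyne from a 7-oxanorbornadiene to a furan, 90 steps: +11.2 kcal/mol, 60%.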